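In `CC(C)/[CH:4]=[S+:3]/[O-:1].C1CC1[C:9]#[CH:7]>>CC(C)[C@H:4]1[S:3][O:1][CH:7]=[C:9]1C1CC1`, an isopropyl group and a hydrogen sit on C4, its neighbour S3 carries the formal positive charge, and O1, bonded to S3, carries the formal negative charge. In the other molecule, `[CH:7]#[C:9]C1CC1`, a cyclopropyl group sits on C9 and a hydrogen on C7.

As drawn, from left to right, this step is a 1,3-dipolar cycloaddition of a sulfine (a thiocarbonyl oxide) to an alkyne.

Which bonds must change? Two new bonds form, C4-C9 and O1-C7. C4-S3 drops to a single bond. C9-C7, drawn as a triple bond on the left, stands as a double bond on the right. The product `CC(C)[C@H:4]1[S:3][O:1][CH:7]=[C:9]1C1CC1` holds a five-membered ring of C4, S3, O1, C7 and C9, with the isopropyl group still on C4 and the cyclopropyl group still on C9.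

Where was the path located? The saddle point, at which the reacting atoms form a ring of five atoms, and the minima on both sides were optimised at B3LYP-D3(BJ)/def2-SVP. Every other level in this text is a single point on those geometries.

How high is the barrier, and how far does the number differ from level to level? What follows is electronic energy at B3LYP-D3(BJ)/def2-SVP in the gas phase wherever nothing else is named, with each barrier counted from the separated molecules. The step has a barrier of 12.7 kcal/mol in electronic energy above the separated molecules at B3LYP-D3(BJ)/def2-SVP in the gas phase. From one side to the other it comes with a reaction energy of -64.6 kcal/mol in electronic energy between the separate, relaxed molecules of the two sides at B3LYP-D3(BJ)/def2-SVP in the gas phase.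

What happens when the basis set alone is changed and the functional is kept? The saddle point now stands at a barrier of 21.2 kcal/mol in electronic energy above the separated molecules at B3LYP-D3(BJ)/def2-TZVP//B3LYP-D3(BJ)/def2-SVP in the gas phase. Going from B3LYP-D3(BJ)/def2-SVP to B3LYP-D3(BJ)/def2-TZVP//B3LYP-D3(BJ)/def2-SVP, in electronic energy in the gas phase, raises the barrier, counted from the separated molecules, by 8.4 kcal/mol. The two sides of the step are separated by a reaction energy of -45.0 kcal/mol in electronic energy between the separate, relaxed molecules of the two sides at B3LYP-D3(BJ)/def2-TZVP//B3LYP-D3(BJ)/def2-SVP in the gas phase.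

Which numbers belong to B3LYP/6-31G(d)? The calculation arrives at a barrier of 21.7 kcal/mol in electronic energy above the separated molecules at B3LYP/6-31G(d)//B3LYP-D3(BJ)/def2-SVP in the gas phase, and the step carries a reaction energy of -54.0 kcal/mol in electronic energy between the separate, relaxed molecules of the two sides at B3LYP/6-31G(d)//B3LYP-D3(BJ)/def2-SVP in the gas phase. Going from B3LYP-D3(BJ)/def2-SVP to B3LYP/6-31G(d)//B3LYP-D3(BJ)/def2-SVP, in electronic energy in the gas phase, raises the barrier, counted from the separated molecules, by 8.9 kcal/mol.

What does M06-2X/6-31G(d), with that same basis set, give? This single point yields a barrier of 16.1 kcal/mol in electronic energy above the separated molecules at M06-2X/6-31G(d)//B3LYP-D3(BJ)/def2-SVP in the gas phase, alongside a reaction energy of -68.3 kcal/mol in electronic energy between the separate, relaxed molecules of the two sides at M06-2X/6-31G(d)//B3LYP-D3(BJ)/def2-SVP in the gas phase. Going from B3LYP-D3(BJ)/def2-SVP to M06-2X/6-31G(d)//B3LYP-D3(BJ)/def2-SVP, in electronic energy in the gas phase, raises the barrier, counted from the separated molecules, by 3.3 kcal/mol.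

What does ωB97X-D/def2-SVP, which shares its basis set with the level of the geometries, give for this saddle point? Here the step has a barrier of 17.3 kcal/mol in electronic energy above the separated molecules at ωB97X-D/def2-SVP//B3LYP-D3(BJ)/def2-SVP in the gas phase, alongside a reaction energy of -69.3 kcal/mol in electronic energy between the separate, relaxed molecules of the two sides at ωB97X-D/def2-SVP//B3LYP-D3(BJ)/def2-SVP in the gas phase. Going from B3LYP-D3(BJ)/def2-SVP to ωB97X-D/def2-SVP//B3LYP-D3(BJ)/def2-SVP, in electronic energy in the gas phase, raises the barrier, counted from the separated molecules, by 4.6 kcal/mol.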